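Start with what the forecaster could see, and what it could not. It had the drawn structures, the list of bonds that change, and the method; it had no number of the calculation. You can look at the same drawing: `CN(C)[CH2:8][CH:9]=O>>CN(C)[CH:8]=[C:9]=O.[H][H]`. The reactant `CN(C)[CH2:8][CH:9]=O` carries a dimethylamino group on C8 and an aldehyde group at C9. H8 sits on C8 and H9 sits on C9. C8-H8 breaks, C9-H9 breaks, and H8-H9 forms. What is left over? The ketene `CN(C)[CH:8]=[C:9]=O` and a molecule of hydrogen. The reacting atoms C8, C9, H9 and H8 form a ring of four atoms at the transition state.

How did the forecast run from there? The forecaster reasoned that a four-centre loss of hydrogen should be costly. It reasoned that two strong bonds from carbon to hydrogen would have to be largely broken before the new bonds could repay anything. The forecaster thought the four-membered arrangement would give poor orbital overlap. The amino lone pair was expected to weaken the bond from C8 to H8 and to stabilise the ketene (the latter probably a mistake, as lone-pair donors tend to destabilise ketenes), so the forecaster expected the barrier to come down somewhat from the parent case. On geometry, the forecaster pictured a transition state that would look like the products, with both breaking bonds stretched and the saddle point late. It thought that H9 would leave like a hydride and would be further gone than H8, and that H8 would depart like a proton. So C9-H9 was expected to be the longer of the two breaking bonds at the saddle point.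

Now to the optimised structures, bond by bond. Take the bond at the amino-bearing carbon: the calculation has C8-H8 measuring 1.11 Å at the reactant end of the path and C8-H8 measuring 1.85 Å at the transition state. The forecast of 1.45 Å for C8-H8 was 0.40 Å too short. And the aldehyde hydrogen? Here you find C9-H9 measuring 1.12 Å at the reactant end of the path and C9-H9 measuring 1.30 Å at the transition state. For this bond, the forecast of 1.55 Å for C9-H9 was 0.25 Å too long. The guess that H9 would be further gone than H8, with C9-H9 the longer breaking bond, does not hold. The two hydrogens meet with H8-H9 measuring 1.08 Å, against H8-H9 measuring 0.77 Å at the product end of the path.

How high is the saddle point? A word on conventions: what follows is electronic energy at M06-2X/def2-TZVP on geometries from B3LYP-D3(BJ)/def2-SVP in the gas phase wherever nothing else is named, with each barrier counted from the minimum at the reactant end of the path. The climb comes out as a barrier in electronic energy above the minimum at the reactant end of the path at M06-2X/def2-TZVP//B3LYP-D3(BJ)/def2-SVP in the gas phase that comes to 83.3 kcal/mol. The blind forecast of 80.0 kcal/mol for the barrier in electronic energy above the minimum at the reactant end of the path at M06-2X/def2-TZVP//B3LYP-D3(BJ)/def2-SVP in the gas phase was 3.3 kcal/mol too low.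

One question remains: where on the path does the saddle point lie? You need bond orders for that, and charges are IAO charges and bond orders are Wiberg bond orders in the IAO basis, at B3LYP-D3(BJ)/def2-SVP. In these terms C8-H8 has covered 84% of the way to its product bond order at the transition state, while C9-H9 has covered 43% of the way to its product bond order. For the new bond, H8-H9 has covered 22% of the way to its product bond order. You can also read that on average the three forming and breaking bonds stand at 50% of their change in bond order. On the position, then: the blind forecast that the transition state would be late does not hold: the saddle point is central.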